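The forecaster thought first of a ring opening in which two hydrogens would leave as a pair. What it had before it was `O[C@:1]1([CH3:6])C[C@H:8]1[OH:9]`, a three-membered carbon ring with a hydroxyl group and a methyl group on C1 and a second hydroxyl group on C8. The products are `[CH2:6]=[C:1](O)C[CH:8]=[O:9]` and `[H][H]`. Between the two drawings C6-H6 breaks, O9-H9 breaks, the ring bond C1-C8 breaks, and H6-H9 forms. C6-C1 rises to a double bond and C8-O9 rises to a double bond. The reacting atoms make a ring of six at the saddle point.

The forecaster reasoned that opening the small ring and making a strong carbon-oxygen double bond should help the step. Against this it reasoned that an ordinary methyl hydrogen and a hydroxyl hydrogen would both have to be given up. It expected that the two hydrogens would have to be brought close from distant positions. The forecaster held that losses of dihydrogen of this kind should be costly, and it thought that the hydroxyl group on C1 and the ring opening would bring the cost down somewhat. For the geometry the forecaster pictured both hydrogen transfers as equally incomplete. It expected the methyl bond to hydrogen to be stretched noticeably, and it guessed that the hydroxyl bond to hydrogen would be stretched less because it judged that bond the easier one to break. The transition state as a whole should be central in the forecaster's view.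

Now the geometry from the calculation. The reactant has C6-H6 at 1.09 Å in the reactant as the data set optimised it and O9-H9 at 0.96 Å, with C1-C8 at 1.49 Å. The saddle point shows lengths of 0.92 Å for H6-H9 and 1.50 Å for C6-H6 and 1.96 Å for C1-C8 and 1.33 Å for O9-H9 at the transition state. In the product picture the calculation gives H6-H9 at 0.75 Å in the products as the data set optimised them together.

How far has each bond come? A word on terms: by bond order is meant the Wiberg bond order in the IAO basis, by charge the IAO charge, at B3LYP-D3(BJ)/def2-SVP on the data set's geometries. On the methyl hydrogen and the hydroxyl hydrogen: C6-H6 stands at 60% of its change in bond order at the transition state, and O9-H9 stands at 59% of its change in bond order. On the ring bond and the new bond: C1-C8 stands at 60% of its change in bond order, and H6-H9 stands at 49% of its change in bond order. Over the whole set, the four forming and breaking bonds have made 57% of their change in bond order on average. The calculation also gives a synchronicity of 0.95 at the transition state.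

The remaining question is how high the barrier stands. On the energies: what follows is electronic energy at ωB97X-D3/def2-TZVP in the gas phase wherever nothing else is named, with each barrier counted from the reactant as the data set optimised it. The energies at ωB97X-D3/def2-TZVP are those of the data set of Grambow, Pattanaik and Green; the set checked that the motion of the imaginary mode fits the bonds that change and reports no path followed down from the saddle point; bond orders, charges and any energy named at B3LYP-D3(BJ)/def2-SVP are ours, on the data set's geometries. The calculation gives a 66.5 kcal/mol barrier in electronic energy at ωB97X-D3/def2-TZVP in the gas phase (above the reactant as the data set optimised it). For the balance between the two sides it gives a reaction energy of 16.3 kcal/mol in electronic energy at ωB97X-D3/def2-TZVP in the gas phase (between the two sides as the data set optimised them). For the way back it gives a reverse barrier of 50.1 kcal/mol in electronic energy at ωB97X-D3/def2-TZVP in the gas phase (above the products as the data set optimised them together, as one complex).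

That leaves the verdicts, item by item. On the barrier: the blind forecast of 41.0 kcal/mol for the barrier in electronic energy at ωB97X-D3/def2-TZVP in the gas phase (above the reactant as the data set optimised it) came out 25.5 kcal/mol too low. On the methyl hydrogen: the blind forecast of 1.45 Å for C6-H6 at the transition state came out 0.05 Å too short, which counts as a hit. On the hydroxyl hydrogen: the forecast of 1.25 Å for O9-H9 came out 0.08 Å too short, which counts as a hit. On the character of the saddle point: the blind forecast that the transition state would be central holds: the saddle point is central.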